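I start with what the forecaster could see. It had the two structures, the list of changing bonds, the level and the medium. It had no number from the calculation.

I look at the same drawing. The reactant is `C[N:5]1C[C@H]([CH3:1])[C:3]1=O`, a ring of four atoms with a carbonyl group in it. A methyl group, C1 with H1 on it, hangs on the ring carbon next to C3. The product is `C[NH:5]C[C@H]1[C:3](=O)[CH2:1]1`, a ring of three carbons that keeps the carbonyl group, with a free amine arm. Four bonds must change. C1-C3 forms. N5-H1 forms. C1-H1 breaks. N5-C3 breaks. The reacting atoms close a ring of four at the saddle point.

Now the forecaster's line of thought. The forecaster reasoned that the methyl hydrogen is unactivated and would have to stretch before nitrogen could take it. It reasoned that the amide bond would cost more to cleave than an ordinary single bond between carbon and nitrogen. The forecaster thought that closing the three-membered ketone would push the carbonyl carbon away from the geometry it likes. From these points it expected a very high barrier and a product lying well above the reactant. The forecaster concluded that the saddle point should sit close to the product side. It expected C1-C3 to be on its way to a bond there, and it expected H1 to be mostly transferred.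

I turn to the geometry that the calculation gives. The reactant end has a C1-H1 distance of 1.10 Å at the reactant end of the path and an N5-C3 distance of 1.37 Å. At the saddle point I find lengths of 2.21 Å for C1-C3 and 1.10 Å for N5-H1 and 1.90 Å for C1-H1 and 1.63 Å for N5-C3 at the transition state. The vibration there is a single imaginary frequency of 727i cm-1. I ask which bond carries that motion: of the stretching of the four forming and breaking bonds in the imaginary mode, C1-H1 makes up 81%.

How far has each bond gone? I fix the terms: the bond orders are of Wiberg's kind, in the IAO basis and the charges are IAO charges, at B3LYP-D3(BJ)/def2-SVP. For the hydrogen leaving carbon, C1-H1 stands at 80% of its change in bond order at the transition state. For its arrival on nitrogen, N5-H1 stands at 71% of its change in bond order. For the amide bond, N5-C3 stands at 41% of its change in bond order. For the new carbon-carbon bond, C1-C3 stands at 18% of its change in bond order. On the sequence, along the path C1-H1 changes before C1-C3, and along the path N5-H1 changes before N5-C3. Over all four, the four forming and breaking bonds have made 53% of their change in bond order on average at the transition state. What happens to the carbon that gives up its hydrogen? The calculation gives C1 with a charge of -0.38 e at the reactant end of the path and then C1 with a charge of -0.67 e at the transition state.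

Now the energies. The convention comes in here: energies are given in electronic energy at M06-2X/def2-TZVP//B3LYP-D3(BJ)/def2-SVP in the gas phase, unless something else is named, and a barrier is counted from the minimum at the reactant end of the path. The calculation gives a 90.2 kcal/mol barrier in electronic energy above the minimum at the reactant end of the path at M06-2X/def2-TZVP//B3LYP-D3(BJ)/def2-SVP in the gas phase. Across the step it gives a reaction energy of 39.6 kcal/mol in electronic energy between the minima at the two ends of the path at M06-2X/def2-TZVP//B3LYP-D3(BJ)/def2-SVP in the gas phase.

I go through the guesses one at a time. On the height of the climb, the blind forecast of 78.0 kcal/mol for the barrier in electronic energy above the minimum at the reactant end of the path at M06-2X/def2-TZVP//B3LYP-D3(BJ)/def2-SVP in the gas phase came out 12.2 kcal/mol too low. On where the saddle point lies, the blind forecast that the transition state would be late does not hold: the saddle point is central. On the forming bond, the blind forecast of 2.05 Å for C1-C3 at the transition state came out 0.16 Å too short. On the breaking bond to hydrogen, the forecast of 1.38 Å for C1-H1 came out 0.52 Å too short.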